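Which bonds have to be made and which broken in `FC(F)(F)c1cccc([N:2]=[N+:4]=[N-:7])c1.CS(=O)(=O)[C:3]#[N:6]>>CS(=O)(=O)[c:3]1[n:2](-c2cccc(C(F)(F)F)c2)[n:4][n:7][n:6]1`?

As drawn, from left to right, this step is a 1,3-dipolar cycloaddition of an organic azide to a cyano group.

Two bonds form: N2-C3 and N7-N6. No atom loses a partner as drawn. C3-N6 is a triple bond in the cyano group and a ring bond in the product, and N2-N4 and N4-N7 are double bonds in the azide and ring bonds in the product.

What are the two molecules on the left? One is an aryl azide: a benzene ring with the azide chain on one carbon and the trifluoromethyl group on a carbon meta to it. The chain runs N2, N4, N7, with N2 bound to the benzene ring, a formal positive charge on N4 and a formal negative charge on N7. The other is methanesulfonyl cyanide: a sulfur atom with two oxo oxygens and a methyl group, bound to C3, which carries N6 through the triple bond.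

What stands on the right? There is one molecule, a tetrazole. Its five-membered ring holds one carbon and four nitrogens, in the sequence C3, N2, N4, N7, N6, and it carries no formal charges.

What sits at the four atoms that take new bonds? N2 bears the aryl ring and C3 bears the sulfur of the methylsulfonyl group, and these two atoms are neighbours in the ring. N7 and N6 bear no substituent.

Electronic energies in the gas phase are used throughout; a reaction energy is the difference between the separate, relaxed molecules of the two sides; the two levels differ in how the energy is computed, not in the structures: the geometries are those of B3LYP-D3(BJ)/def2-SVP. At B3LYP/def2-SVP this step's reaction energy is -30.0 kcal/mol; at B3LYP-D3(BJ)/def2-SVP it is -38.1 kcal/mol, a shift of -8.1 kcal/mol. Over 31 counted steps of this class, the median shift is -6.8 kcal/mol and eight of ten fall between -8.5 kcal/mol and -5.7 kcal/mol; this step, one of those counted, lies inside that span. Given a further step of the class, the reaction energy at B3LYP-D3(BJ)/def2-SVP is estimated as the one at B3LYP/def2-SVP less 6.8 kcal/mol, give or take 1.7 kcal/mol, that span's farthest reach from its median; that margin is on the change of level alone. For this step the rule yields -30.0 kcal/mol less 6.8 kcal/mol, that is -36.8 kcal/mol; at B3LYP-D3(BJ)/def2-SVP the calculation gives -38.1 kcal/mol, 1.3 kcal/mol away, inside the margin; if the 6.8 kcal/mol is left out, the gap comes to 8.1 kcal/mol.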